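Which groups sit on the reacting atoms? The diene `C/[CH:9]=[CH:1]/[CH:7]=[CH2:6]` carries a methyl group on C9, one end of its four-carbon chain, and its other end, C6, is a methylene end. The second molecule, `Clc1cccc(C[CH:8]=[O:4])c1`, holds a carbonyl group made of C8 and O4. C8 bears one hydrogen and a methylene group, and that methylene links it to a benzene ring with a chlorine atom on it.

Which bonds change? The whole step is drawn as `C/[CH:9]=[CH:1]/[CH:7]=[CH2:6].Clc1cccc(C[CH:8]=[O:4])c1>>C[C@@H:9]1[CH:1]=[CH:7][CH2:6][O:4][C@@H:8]1Cc1cccc(Cl)c1`. The new bonds are C9-C8 and C6-O4, so the two molecules close a six-membered ring that holds O4. In the drawn product C1-C7 rises to a double bond. C9-C1, C7-C6 and C8-O4 each drop to a single bond.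

The step drawn here, read from left to right, is a hetero-Diels-Alder reaction of a diene with a heterodienophile.

What is the saddle point like, and where do its structures come from? There the six reacting atoms form a ring, and the shape is endo. The saddle point and the minima on both sides were optimised at B3LYP-D3(BJ)/def2-SVP, and each other level here is a single point on those geometries. Two questions are open: how high is the barrier at the geometry's own level, and how far does its number differ at the other levels?

Here the level is B3LYP-D3(BJ)/def2-SVP in the gas phase, energies are told in electronic energy and a barrier is measured from the separated molecules, save where something else is named. For the step as drawn, the calculation finds a 17.1 kcal/mol barrier above the separated molecules, in electronic energy at B3LYP-D3(BJ)/def2-SVP in the gas phase. Between the two sides it gives a -26.0 kcal/mol reaction energy between the separate, relaxed molecules of the two sides, in electronic energy at B3LYP-D3(BJ)/def2-SVP in the gas phase.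

What do single points with M06-2X/6-311+G(d,p) make of the same structures? They yield a 22.3 kcal/mol barrier above the separated molecules, in electronic energy at M06-2X/6-311+G(d,p)//B3LYP-D3(BJ)/def2-SVP in the gas phase. For the two sides they yield a -28.0 kcal/mol reaction energy between the separate, relaxed molecules of the two sides, in electronic energy at M06-2X/6-311+G(d,p)//B3LYP-D3(BJ)/def2-SVP in the gas phase. Set against the geometry's own level, the barrier stands as follows: with B3LYP-D3(BJ)/def2-SVP as the reference, M06-2X/6-311+G(d,p)//B3LYP-D3(BJ)/def2-SVP gives a barrier, counted from the separated molecules, that is 5.2 kcal/mol higher, in electronic energy in the gas phase.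

One level remains, ωB97M-V/def2-TZVP, and the same questions go to it. On these structures the calculation arrives at a 24.3 kcal/mol barrier above the separated molecules, in electronic energy at ωB97M-V/def2-TZVP//B3LYP-D3(BJ)/def2-SVP in the gas phase. Its figure for the two sides is a -26.9 kcal/mol reaction energy between the separate, relaxed molecules of the two sides, in electronic energy at ωB97M-V/def2-TZVP//B3LYP-D3(BJ)/def2-SVP in the gas phase. And the shift of this barrier? With B3LYP-D3(BJ)/def2-SVP as the reference, ωB97M-V/def2-TZVP//B3LYP-D3(BJ)/def2-SVP gives a barrier, counted from the separated molecules, that is 7.2 kcal/mol higher, in electronic energy in the gas phase.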